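Let us put the step on the board: `COC(=O)[N-:2]/[N+:6](C)=[N:4]/C.C[CH:1]=[CH2:5]>>COC(=O)[N:2]1[N:6](C)[N:4](C)[C@@H:1](C)[CH2:5]1`. We see the ester group on N2, which also carries the formal negative charge. N6 in the middle of the nitrogen chain carries a methyl group and the formal positive charge, and N4 at the far end carries a methyl group too. On the alkene, C1 bears the methyl group and C5 is the methylene end.

The step drawn here, read from left to right, is a 1,3-dipolar cycloaddition of an azimine to an alkene.

Two bonds must form, N4-C1 and N2-C5, and the product ring then holds five atoms: three nitrogens and two carbons. C1-C5 drops to a single bond, and so does N4-N6.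

What might we say from the drawing alone? The forecaster reasoned that delocalization of charge from N2 into the ester group would raise the barrier and would still leave the dipole able to react in a concerted fashion. The forecaster judged that the unactivated alkene would bring no strong electronic acceleration. The barrier should then be that of a fairly reactive dipole meeting an unactivated partner. For the overall energy, one would expect two new carbon-nitrogen sigma bonds to outweigh the two pi bonds given up, with the charge separation of the dipole lost as well. The forecaster expected an exothermic step, with the weak nitrogen-nitrogen single bonds of the ring tempering the gain.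

One convention now serves the whole board: barriers are counted from the separated molecules; unless something else is named they are given in electronic energy, in the gas phase, at ωB97M-V/def2-TZVP//B3LYP-D3(BJ)/def2-SVP. The calculation finds a barrier of 12.0 kcal/mol in electronic energy above the separated molecules at ωB97M-V/def2-TZVP//B3LYP-D3(BJ)/def2-SVP in the gas phase. The blind forecast of 16.0 kcal/mol for the barrier in electronic energy above the separated molecules at ωB97M-V/def2-TZVP//B3LYP-D3(BJ)/def2-SVP in the gas phase lies 4.0 kcal/mol over the calculated value.

We now keep this one saddle point and change the kind of energy. Zero-point energy is the vibrational energy that a molecule keeps even at absolute zero. With that term included, the board shows a barrier of 13.6 kcal/mol in electronic energy with zero-point energy above the separated molecules at ωB97M-V/def2-TZVP//B3LYP-D3(BJ)/def2-SVP in the gas phase. Enthalpy comes next, with a barrier of 12.8 kcal/mol in enthalpy above the separated molecules at ωB97M-V/def2-TZVP//B3LYP-D3(BJ)/def2-SVP in the gas phase. Free energy brings a barrier of 26.5 kcal/mol in free energy (harmonic, 1 atm) above the separated molecules at ωB97M-V/def2-TZVP//B3LYP-D3(BJ)/def2-SVP in the gas phase. The treatment of the low modes enters with a barrier of 26.7 kcal/mol in free energy (low modes after Grimme, 1 atm) above the separated molecules at ωB97M-V/def2-TZVP//B3LYP-D3(BJ)/def2-SVP in the gas phase. The standard state comes in with a barrier of 24.6 kcal/mol in free energy (harmonic, 1 M) above the separated molecules at ωB97M-V/def2-TZVP//B3LYP-D3(BJ)/def2-SVP in the gas phase. The final entry in this column is a barrier of 24.8 kcal/mol in free energy (low modes after Grimme, 1 M) above the separated molecules at ωB97M-V/def2-TZVP//B3LYP-D3(BJ)/def2-SVP in the gas phase.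

Now we hold the structures still and change the level of theory. Keeping the structures of the saddle point and of the minima on both sides as B3LYP-D3(BJ)/def2-SVP gave them, the barrier in electronic energy above the separated molecules in the gas phase is 5.2 kcal/mol at B3LYP-D3(BJ)/def2-SVP, 5.5 kcal/mol at B3LYP-D3(BJ)/6-31G(d), 9.4 kcal/mol at M06-2X/6-311+G(d,p), 12.2 kcal/mol at M06-2X/def2-TZVP and 12.0 kcal/mol at ωB97M-V/def2-TZVP. Taking the levels one at a time, going from B3LYP-D3(BJ)/def2-SVP to B3LYP-D3(BJ)/6-31G(d)//B3LYP-D3(BJ)/def2-SVP, in electronic energy in the gas phase, moves the barrier, counted from the separated molecules, by 0.3 kcal/mol, which counts as about the same. Next on the list, going from B3LYP-D3(BJ)/def2-SVP to M06-2X/6-311+G(d,p)//B3LYP-D3(BJ)/def2-SVP, in electronic energy in the gas phase, raises the barrier, counted from the separated molecules, by 4.2 kcal/mol. Likewise, going from B3LYP-D3(BJ)/def2-SVP to M06-2X/def2-TZVP//B3LYP-D3(BJ)/def2-SVP, in electronic energy in the gas phase, raises the barrier, counted from the separated molecules, by 7.0 kcal/mol.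

That leaves the place where the step leads. The path closes with a -38.0 kcal/mol reaction energy in electronic energy between the minima at the two ends of the path at ωB97M-V/def2-TZVP//B3LYP-D3(BJ)/def2-SVP in the gas phase. The geometry's own level has a -33.5 kcal/mol reaction energy in electronic energy between the minima at the two ends of the path at B3LYP-D3(BJ)/def2-SVP in the gas phase. The separated partners show a -49.1 kcal/mol reaction energy in electronic energy between the separate, relaxed molecules of the two sides at ωB97M-V/def2-TZVP//B3LYP-D3(BJ)/def2-SVP in the gas phase. The blind forecast of -38.0 kcal/mol for the reaction energy in electronic energy between the separate, relaxed molecules of the two sides at ωB97M-V/def2-TZVP//B3LYP-D3(BJ)/def2-SVP in the gas phase lies 11.1 kcal/mol over the calculated value.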